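Start with the diazo compound `CN(C)C(=O)[CH:2]=[N+:7]=[N-:3]`. Its C2 carries one hydrogen and the dimethylamide group, whose carbonyl carbon is bonded directly to C2. Next to C2 stands N7, the central atom of the diazo unit with its formal positive charge, and beyond N7 lies the terminal N3 with its formal negative charge. The partner is the alkyne `C1CC1[C:4]#[CH:9]`. Its C4 bears the cyclopropyl group, and its C9 bears a hydrogen. C2 and C4 are the two substituted ends, while N3 and C9 are the two unsubstituted ones.

Which ends can pair up? There are two ways. The path named substituted carbon at carbon is drawn as `CN(C)C(=O)[CH:2]=[N+:7]=[N-:3].C1CC1[C:4]#[CH:9]>>CN(C)C(=O)[C@H:2]1[N:7]=[N:3][CH:9]=[C:4]1C1CC1`: C2-C4 forms and N3-C9 forms. The path named substituted carbon at nitrogen is drawn as `CN(C)C(=O)[CH:2]=[N+:7]=[N-:3].C1CC1[C:4]#[CH:9]>>CN(C)C(=O)[C@H:2]1[N:7]=[N:3][C:4](C2CC2)=[CH:9]1`: C2-C9 forms and N3-C4 forms. Each product is a five-membered ring. In the product of the substituted carbon at carbon path, C2 and C4 are neighbours in the ring, each with its group. In the product of the substituted carbon at nitrogen path, C9 stands between C2 and C4, and C4 is bonded to N3.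

What would one expect from these structures alone? The forecaster reasoned that the amide group would draw density out of the diazo unit and, mistakenly, that this would make C2 its most electrophilic site, whereas in a diazo compound the carbon is the nucleophilic end and the terminal nitrogen the electrophilic one. It reasoned that the main interaction would be between the filled orbital of the alkyne and the empty orbital of the dipole. The forecaster thought that the cyclopropyl group would donate into the alkyne and place the larger lobe of that filled orbital on C9. On the forecaster's view of C2, the best orbital match should then join C2 to C9 and N3 to C4. The forecaster argued that the other pairing would bring the two substituents onto adjacent ring carbons. The forecaster expected that the substituted carbon at nitrogen path would have the lower barrier.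

The level is ωB97M-V/def2-TZVP//B3LYP-D3(BJ)/def2-SVP in the gas phase, the energies are given in electronic energy and a barrier is counted from the separated molecules, unless something else is named. Turning to the two barriers, the blind forecast that the substituted carbon at nitrogen path would have the lower barrier does not hold: the barrier in electronic energy above the separated molecules at ωB97M-V/def2-TZVP//B3LYP-D3(BJ)/def2-SVP in the gas phase on the substituted carbon at carbon path, 20.5 kcal/mol, and that on the substituted carbon at nitrogen path, 20.7 kcal/mol, are about the same. Set side by side, the barrier in electronic energy above the separated molecules at ωB97M-V/def2-TZVP//B3LYP-D3(BJ)/def2-SVP in the gas phase of the substituted carbon at nitrogen path and that of the substituted carbon at carbon path lie 0.2 kcal/mol apart, which counts as about the same. The substituted carbon at carbon path and the substituted carbon at nitrogen path lie too close to name a winner.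

What do the two transition states look like? In each, the reacting atoms form a ring of five atoms, and the amide carbonyl group is s-trans to the reacting C2-N7 double bond. The optimised geometry of one shows lengths of 2.22 Å for C2-C4 and 2.27 Å for N3-C9 at the transition state of the substituted carbon at carbon path. Its rival shows lengths of 2.20 Å for C2-C9 and 2.34 Å for N3-C4 at the transition state of the substituted carbon at nitrogen path.

How far have the new bonds come? By bond order is meant the Wiberg bond order in the IAO basis, at B3LYP-D3(BJ)/def2-SVP. The mean share of their change in bond order that the two forming bonds have made at the transition state of the substituted carbon at carbon path, 28%, and that at the transition state of the substituted carbon at nitrogen path, 27%, are about the same. As for the position on the path, the transition state is early in both paths.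

The next question is how evenly the two forming bonds share their change. The synchronicity at the transition state of the substituted carbon at nitrogen path, 0.84, is smaller than that at the transition state of the substituted carbon at carbon path, 0.91.

Each path ends in its own product, and the reaction energy in electronic energy between the separate, relaxed molecules of the two sides at ωB97M-V/def2-TZVP//B3LYP-D3(BJ)/def2-SVP in the gas phase on the substituted carbon at carbon path, -50.5 kcal/mol, and that on the substituted carbon at nitrogen path, -50.5 kcal/mol, are about the same.

Beside the barriers discussed so far stands a second pair: the barrier in electronic energy above the separated molecules at B3LYP-D3(BJ)/def2-SVP in the gas phase on the substituted carbon at carbon path, 15.5 kcal/mol, and that on the substituted carbon at nitrogen path, 16.1 kcal/mol, are about the same.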